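Student: How high is the barrier when `CC(C)(O)NC=O` falls apart into an imine and formic acid, and how close would a guess made from the structures alone come?

A good way to answer is to follow somebody who had to make that guess. What the forecaster could see was the drawn reaction, `C[C:3](C)([OH:7])[NH:8][CH:5]=O>>C[C:3](C)=[NH:8].O=[CH:5][OH:7]`, the list of bonds that change, and the method that would be used. What it could not see was any energy, any distance or any bond order from the calculation.

Start with the drawing. C3 carries two methyl groups, the hydroxyl oxygen O7 and the nitrogen N8. N8 in turn carries the formyl carbon C5. In the products O7 sits on C5, in `O=[CH:5][OH:7]`, and C3 is left with N8 alone, in `C[C:3](C)=[NH:8]`. The C5-O7 bond forms. The N8-C5 bond breaks. The C3-O7 bond breaks. The C3-N8 bond rises to a double bond. The four reacting atoms, C3, O7, C5 and N8, close a ring of four atoms at the transition state.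

From that ring the forecaster reasoned toward the barrier. It reasoned that a four-membered array should give poor orbital overlap, so the climb should be costly for a neutral molecule with nothing around it. It also thought that the two methyl groups would support the developing double bond to nitrogen. The forecaster held that what the amide gives up would be partly repaid by the conjugation in the new acid. Its guess for the barrier was made on these considerations.

For the geometry, the forecaster pictured O7 already close to C5 while the amide bond would be only partly stretched. It expected both distances to lie between bonded and unbonded values. For the position, the forecaster judged that the bonds would be about midway between made and broken, so the transition state should sit in the middle of the path.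

Now the calculation. On the course of the path, the path has a single stage. Look at the distances where the molecule begins: the calculation gives an N8-C5 distance of 1.37 Å at the reactant end of the path and a C3-O7 distance of 1.41 Å. At the saddle point it finds C5-O7 at 1.69 Å and N8-C5 at 1.62 Å and C3-O7 at 2.01 Å at the transition state. The new bond ends at a C5-O7 distance of 1.35 Å at the product end of the path.

Distances say only part of it, and bond orders say how far each bond has gone. A word on definitions: the bond orders are of Wiberg's kind, in the IAO basis and the charges are IAO charges, at B3LYP-D3(BJ)/def2-SVP. The calculation gives C5-O7 with a bond order of 0.58 at the transition state and C3-N8 with a bond order of 1.37. For the two breaking bonds, the bond order of N8-C5 at the transition state, 0.70, is larger than that of C3-O7, 0.32. Counted as progress, C3-O7 has made 67% of its change in bond order at the transition state, and N8-C5 has made 43% of its change in bond order. For the forming bond, C5-O7 has made 52% of its change in bond order. Over all three, the three forming and breaking bonds have made 54% of their change in bond order on average. The calculation also gives a synchronicity of 0.88 at the transition state.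

The charges tell what happens to the travelling oxygen. The calculation puts -0.53 e on O7 at the reactant end of the path and -0.60 e on O7 at the transition state.

Now your question about the height. The convention comes in here: barriers are counted from the minimum at the reactant end of the path; unless something else is named they are given in electronic energy, in the gas phase, at ωB97M-V/def2-TZVP//B3LYP-D3(BJ)/def2-SVP. The calculation gives a barrier of 57.2 kcal/mol in electronic energy above the minimum at the reactant end of the path at ωB97M-V/def2-TZVP//B3LYP-D3(BJ)/def2-SVP in the gas phase. To see what the choice of functional does, note that on this one geometry the barrier in electronic energy above the minimum at the reactant end of the path in the gas phase comes to 56.8 kcal/mol at B3LYP-D3(BJ)/def2-SVP, 60.4 kcal/mol at M06-2X/def2-TZVP and 57.2 kcal/mol at ωB97M-V/def2-TZVP. For the whole step the calculation gives a reaction energy of 10.8 kcal/mol in electronic energy between the minima at the two ends of the path at ωB97M-V/def2-TZVP//B3LYP-D3(BJ)/def2-SVP in the gas phase.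

That leaves the guesses, one at a time. On the height: the blind forecast of 48.0 kcal/mol for the barrier in electronic energy above the minimum at the reactant end of the path at ωB97M-V/def2-TZVP//B3LYP-D3(BJ)/def2-SVP in the gas phase came out 9.2 kcal/mol too low. On the forming bond: the blind forecast of 1.85 Å for C5-O7 at the transition state came out 0.16 Å too long. On the amide bond: the forecast of 1.60 Å for N8-C5 came out 0.02 Å too short, which counts as a hit. On where the saddle point lies: the blind forecast that the transition state would be central holds: this is a central transition state.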